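Seeing `C1C[C:4]([CH:3]=[CH2:7])=[CH:9]C1.CCOC(=O)[C:2]#[CH:5]>>CCOC(=O)[C:2]1=[CH:5][C@H:9]2CCC[C:4]2=[CH:3][CH2:7]1`, the forecaster pictured the four carbons C7, C3, C4 and C9 closing a six-membered ring onto the triple bond between C2 and C5.

The drawing gives the atoms their places. C7 is the methylene end of the vinyl group, and C3 joins that group to C4. C4 and C9 share the double bond of the five-membered ring. The ester group stands on C2, and C5 is the alkyne carbon that carries a hydrogen. C7-C2 and C9-C5 are the two bonds that form. In the product, C3-C4 rises to a double bond, while C7-C3 and C4-C9 each drop to a single bond. C2-C5 stands as a double bond in the new ring.

The forecaster reasoned that the ester group would pull electron density out of the triple bond and make C5 the more electrophilic end. It expected the alkyl substitution at C4 to push density toward the ends of the diene, more strongly onto C7, which is probably mistaken, since an alkyl group on C4 pushes density mainly onto C9. The forecaster concluded that the strongest attraction would sit on the pair C9 and C5, and that this bond should be noticeably the more advanced one. It also expected the ester on C2 to lengthen C7-C2. Both forming bonds were expected to be long partial bonds, with C7-C2 the longer of the two.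

The forecaster judged that one ester would activate the alkyne, but that an alkyne would be less polarizable than an alkene. It reasoned that the diene would also have to pay for a planar arrangement of the vinyl group against the ring. With both bonds long and the diene carbons largely trigonal, the forecaster concluded that the transition state would be central, resembling neither the reactants nor the product.

Now to the calculation. The step drawn here, read from left to right, is a Diels-Alder reaction with an alkyne as the dienophile. Turning an acyl group about its bond to the alkyne carbon can give more than one saddle point, and only one of them is given here, so its barrier is not shown to be the lowest; in a check of twelve reactions of ester and ketone alkynes (b3lyp-d3bj with def2-svp, three starts each, one group turned) two or three were found, the next about as high as the lowest on ten. Partner A is `[CH2:7]=[CH:3][C:4]1=[CH:9]CCC1`, which bears C3, C4, C7 and C9, and partner B is `[CH:5]#[C:2]C(=O)OCC`, which bears C2 and C5.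

The route between the two sides passes a saddle point with a single imaginary frequency of 416i cm-1, and the path has a single stage. The level is ωB97M-V/def2-TZVP//B3LYP-D3(BJ)/def2-SVP in the gas phase, the energies are given in electronic energy and a barrier is counted from the separated molecules, unless something else is named. The step as a whole carries a reaction energy that comes to -67.6 kcal/mol in electronic energy between the separate, relaxed molecules of the two sides at ωB97M-V/def2-TZVP//B3LYP-D3(BJ)/def2-SVP in the gas phase. For the height of the climb, the barrier in electronic energy above the separated molecules in the gas phase, always with the saddle point and the minima on both sides as optimised at B3LYP-D3(BJ)/def2-SVP, comes to 10.6 kcal/mol at B3LYP-D3(BJ)/def2-SVP, 15.3 kcal/mol at M06-2X/6-311+G(d,p), 14.9 kcal/mol at ωB97X-D/def2-SVP, 17.7 kcal/mol at ωB97X-D/def2-TZVP and 17.0 kcal/mol at ωB97M-V/def2-TZVP. The blind forecast of 20.0 kcal/mol for the barrier in electronic energy above the separated molecules at ωB97M-V/def2-TZVP//B3LYP-D3(BJ)/def2-SVP in the gas phase lies 3.0 kcal/mol over the calculated value.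

The geometry of the saddle point comes next. The optimised structure has C9-C5 measuring 2.13 Å at the transition state, and the forecast of 2.12 Å for C9-C5 is 0.01 Å shorter than the calculated value and counts as a hit. The other new bond appears in the same structure, with C7-C2 measuring 2.48 Å. The forecast of 2.35 Å for C7-C2 is 0.13 Å shorter than the calculated value and counts as a hit. The finished ring has C9-C5 measuring 1.49 Å at the product end of the path and C7-C2 measuring 1.51 Å.

How far has each bond come at the saddle point? Charges are IAO charges and bond orders are Wiberg bond orders in the IAO basis, at B3LYP-D3(BJ)/def2-SVP. The two forming bonds show a C9-C5 bond order of 0.37 at the transition state and a C7-C2 bond order of 0.21. The carbon chain of the diene shows a C3-C4 bond order of 1.30, a C7-C3 bond order of 1.63 and a C4-C9 bond order of 1.44. The alkyne has a C2-C5 bond order of 2.46. Between the two molecules, partner A has given up 0.15 e of charge at the transition state, and partner B has taken up 0.15 e of charge at the transition state. In the motion across the saddle point, C9-C5 makes up 60% of the stretching of the two forming bonds in the imaginary mode, and C7-C2 makes up 40% of the stretching of the two forming bonds in the imaginary mode. C9-C5 has made 36% of its change in bond order at the transition state, and C7-C2 has made 20% of its change in bond order. On average the two forming bonds stand at 28% of their change in bond order. The blind forecast that the transition state would be central does not hold: the transition state is early.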